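In the chlorinated ketene `ClC=[C:5]=[O:2]`, chlorine sits on the carbon next to C5, and C5 carries O2 as its double-bonded partner. In `CC(C)[CH:6]=[C:7]=O`, an isopropyl group sits on C6, and C6 is doubly bonded to C7, which bears the carbonyl oxygen. The step as drawn is `ClC=[C:5]=[O:2].CC(C)[CH:6]=[C:7]=O>>CC(C)[C@@H:6]1/[C:5](=C/Cl)[O:2][C:7]1=O`. C6-C5 and C7-O2 are new bonds, while C6-C7 and C5-O2 each drop to a single bond. The drawn product holds a four-membered ring. As drawn, from left to right, this step is a [2+2] cycloaddition of two ketenes to a 4-alkylidene beta-lactone (the diketene type).

The forecaster reasoned that C6 would attack C5 first and that O2 would close onto C7 only afterwards. The chlorine was expected to ease that first attack. The forecaster judged that the isopropyl group would also stand in the way of it. It reasoned that closing the four-membered ring would cost energy. For the overall energy, the forecaster reasoned that the two new single bonds should repay the cumulated double bonds given up, and it expected the four-membered ring to take back part of that gain.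

For the energies that follow, the level is ωB97M-V/def2-TZVP//B3LYP-D3(BJ)/def2-SVP in the gas phase and the energies are given in electronic energy, unless something else is named; a barrier is counted from the separated molecules. The calculation gives the step a barrier of 11.1 kcal/mol in electronic energy above the separated molecules at ωB97M-V/def2-TZVP//B3LYP-D3(BJ)/def2-SVP in the gas phase. On this quantity, the blind forecast of 22.0 kcal/mol for the barrier in electronic energy above the separated molecules at ωB97M-V/def2-TZVP//B3LYP-D3(BJ)/def2-SVP in the gas phase lies 10.9 kcal/mol over the calculated value.

A second count of the same saddle point gives a barrier of 14.3 kcal/mol in electronic energy above the complex of the two partners at ωB97M-V/def2-TZVP//B3LYP-D3(BJ)/def2-SVP in the gas phase. Counted from the complex of the two partners the barrier in electronic energy at B3LYP-D3(BJ)/def2-SVP in the gas phase is 5.1 kcal/mol higher than counted from the separated molecules. Keep basis-set superposition in mind: with a double-zeta basis, partners that sit close use each other's basis functions, so the complex and the saddle point both come out a few kcal/mol too low relative to the separated molecules.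

How far the choice of method moves the barrier is the next question, with the structures held fixed. Keeping the structures of the saddle point and of the minima on both sides as B3LYP-D3(BJ)/def2-SVP gave them, the barrier in electronic energy above the separated molecules in the gas phase is 10.3 kcal/mol at B3LYP-D3(BJ)/def2-SVP, 9.8 kcal/mol at M06-2X/6-31G(d), 10.5 kcal/mol at ωB97X-D/6-311+G(d,p) and 11.1 kcal/mol at ωB97M-V/def2-TZVP. Set against B3LYP-D3(BJ)/def2-SVP, M06-2X/6-31G(d)//B3LYP-D3(BJ)/def2-SVP moves the barrier, counted from the separated molecules, by 0.5 kcal/mol, which counts as about the same, both in electronic energy in the gas phase. Likewise, set against B3LYP-D3(BJ)/def2-SVP, ωB97X-D/6-311+G(d,p)//B3LYP-D3(BJ)/def2-SVP moves the barrier, counted from the separated molecules, by 0.2 kcal/mol, which counts as about the same, both in electronic energy in the gas phase.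

Solvent enters last, through two continuum models for each of two solvents. Going from the gas phase to a conductor-like polarizable continuum model of toluene at B3LYP-D3(BJ)/def2-SVP, in electronic energy, lowers the barrier, counted from the separated molecules, by 4.3 kcal/mol. With the second model of that solvent, going from the gas phase to the SMD (solvation model based on density) continuum model of toluene at B3LYP-D3(BJ)/def2-SVP, in electronic energy, lowers the barrier, counted from the separated molecules, by 3.4 kcal/mol. For the other solvent, going from the gas phase to a conductor-like polarizable continuum model of acetonitrile at B3LYP-D3(BJ)/def2-SVP, in electronic energy, lowers the barrier, counted from the separated molecules, by 8.3 kcal/mol. The second model there adds its own entry: going from the gas phase to the SMD (solvation model based on density) continuum model of acetonitrile at B3LYP-D3(BJ)/def2-SVP, in electronic energy, lowers the barrier, counted from the separated molecules, by 8.3 kcal/mol.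

The step leads to the product. The path ends with a reaction energy in electronic energy between the minima at the two ends of the path at ωB97M-V/def2-TZVP//B3LYP-D3(BJ)/def2-SVP in the gas phase that comes to -33.6 kcal/mol. The geometry's own method has a reaction energy in electronic energy between the minima at the two ends of the path at B3LYP-D3(BJ)/def2-SVP in the gas phase that comes to -31.6 kcal/mol. The two sides show a reaction energy in electronic energy between the separate, relaxed molecules of the two sides at ωB97M-V/def2-TZVP//B3LYP-D3(BJ)/def2-SVP in the gas phase that comes to -37.0 kcal/mol. The blind forecast of -22.0 kcal/mol for the reaction energy in electronic energy between the separate, relaxed molecules of the two sides at ωB97M-V/def2-TZVP//B3LYP-D3(BJ)/def2-SVP in the gas phase lies 15.0 kcal/mol over the calculated value.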